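`CC(=O)N(C)C[C@@:2]1([N:1](C)C)[N:6]=[N:5]1`

C2-N6 and C2-N5 are the two bonds that have to break in `CC(=O)N(C)C[C@@:2]1([N:1](C)C)[N:6]=[N:5]1>>CC(=O)N(C)C[C:2][N:1](C)C.[N:6]#[N:5]`, and no pair of atoms that stands apart on the left is joined on the right. As drawn, from left to right, this step is a loss of dinitrogen from a diazirine to a carbene. The reactant is a single neutral molecule with one three-membered ring, built from one carbon and two nitrogens, and the two nitrogens are joined by a double bond. The ring carbon is C2, and the ring nitrogens are N5 and N6. Outside the ring, C2 carries two groups. One is a dimethylamino group, bonded through its nitrogen N1. The other is a methylene carbon, which leads on to an amide nitrogen that also bears a methyl group and an acetyl group. The product side has two separate molecules, and neither carries a formal charge. One is the carbene, where C2 has two bonds left, to N1 and to the methylene carbon, and carries no hydrogen. The other is dinitrogen, made of N5 and N6 alone, with no bond to any other atom. N6-N5 rises to a triple bond in the same step. Each reaction energy is taken between the separate, relaxed molecules of the two sides; the energies are electronic, in the gas phase; the geometries come from B3LYP-D3(BJ)/def2-SVP and stay the same at both levels. This step's reaction energy reads -14.0 kcal/mol at B3LYP-D3(BJ)/def2-SVP and -22.4 kcal/mol at B3LYP-D3(BJ)/def2-TZVP; that is a shift of -8.4 kcal/mol. Over 107 counted steps of this class, the shift has its median at -7.9 kcal/mol; -8.5 kcal/mol to -7.2 kcal/mol holds eight of ten; this step is among those counted and lies inside that span. Given a further step of the class, the class's rule gives its reaction energy at B3LYP-D3(BJ)/def2-TZVP as the one at B3LYP-D3(BJ)/def2-SVP less 7.9 kcal/mol, give or take 0.7 kcal/mol, as far as that span reaches from the median; the margin tells how well the one level can stand in for the other in this class, not how accurate either is. This step by the rule: -14.0 kcal/mol less 7.9 kcal/mol comes to -21.9 kcal/mol; at B3LYP-D3(BJ)/def2-TZVP the calculation gives -22.4 kcal/mol; the difference, 0.5 kcal/mol, is inside the margin.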